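In `CC(=O)Oc1ccc(-[c:1]2[n:2][s:8][c:9](=O)[o:6]2)cc1>>CC(=O)Oc1ccc([C:1]#[N+:2][S-:8])cc1.O=[C:9]=[O:6]` the bonds to be broken are C1-O6 and S8-C9. The step drawn here, read from left to right, is a loss of carbon dioxide from a 1,3,4-oxathiazol-2-one to a nitrile sulfide.

What else has to happen between the labelled atoms? The list of new connections is empty: each of the two products is built from atoms that are already joined in the starting molecule. The remaining changes are changes of bond order, on two bonds that stay in place.

What is the starting molecule? It is `CC(=O)Oc1ccc(-[c:1]2[n:2][s:8][c:9](=O)[o:6]2)cc1`, with a five-membered ring that runs C1, N2, S8, C9, O6 and back to C1. As drawn, C1 and N2 share a double bond, N2 is joined to S8, S8 to C9, C9 to O6, and O6 closes the ring at C1. The ring thus holds three different heteroatoms, one each of nitrogen, sulfur and oxygen.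

What sits on the reacting atoms? C9 carries an exocyclic carbonyl oxygen, and it has no other substituent, so its three neighbours are S8, O6 and that oxygen. N2, S8 and O6 carry no substituent at all. C1 bears the one substituent of the ring, a benzene ring, and at the para position of that benzene ring stands an acetate ester, joined through its oxygen. The ester group takes no part in the bond changes as drawn.

What comes out? One product is `O=[C:9]=[O:6]`, carbon dioxide, made of C9, O6 and the carbonyl oxygen. As C9 parts from the ring, C9-O6 rises to a double bond, and C9 ends with two double bonds to oxygen.

The other product is `CC(=O)Oc1ccc([C:1]#[N+:2][S-:8])cc1`, which keeps the aryl group on C1 and the chain of C1, N2 and S8. Here C1-N2 rises to a triple bond. N2 now carries a formal positive charge and the terminal S8 a formal negative charge, so this product is drawn as a linear-bonded chain with charges on neighbouring atoms.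

How far a bond has come means the share that it has made of its change in Wiberg bond order between the path's two ends; energies are electronic, at B3LYP-D3(BJ)/def2-SVP, in the gas phase, counted from the minimum at the reactant end of the path. The barrier comes to 33.7 kcal/mol, the reaction energy to +8.5 kcal/mol. The saddle point has C1-O6 at 2.05 Å (bond order 0.27) and S8-C9 at 2.19 Å (bond order 0.53). There the two breaking bonds have come 62% of their way on the mean; in its class, 44 steps computed alike, the median is 62% and eight of ten lie between 61% and 63%: this step lies at that median. Up to a reaction energy of +8.6 kcal/mol, their median, these steps make up the less uphill half, with saddle points at a median of 62%; the other half at 62%: within a point of each other: in this class the two halves do not part; this step is of the less uphill half. Three classes computed alike, in the order of their median reaction energies, each with that median and with the median of how far the bonds have come at its saddle points: a 1,3-dipolar cycloaddition of a diazo compound to an alkyne, 233 steps: -44.0 kcal/mol, 27%; a 1,3-dipolar cycloaddition of an azimine to an alkene, 45 steps: -26.9 kcal/mol, 39%; this step's class, 44 steps: +8.6 kcal/mol, 62%. In 100 of every 100 steps of this step's class the bond that stands in C1-O6's place is further along at the saddle point than the one in S8-C9's, in 0 the other way round; in 0 the two are level or no call can be made; in this step C1-O6 is the further along. A next step of this step's class has one point to allow for around the class's median: eight of ten or more of its steps keep within that. B3LYP-D3(BJ)/def2-SVP puts this step's barrier too low: on the same geometries ωB97M-V/def2-TZVP gives 41.2 kcal/mol. ωB97M-V/def2-TZVP also gives this step a reaction energy of +17.4 kcal/mol, though it may overshoot there. At ωB97M-V/def2-TZVP the median reaction energy for this step's class would be about +18 kcal/mol in place of +8.6 kcal/mol.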